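`O=Cc1ccc(-[c:3]2[n:5][s:2][c:4](=O)[o:9]2)cc1>>O=Cc1ccc([C:3]#[N+:5][S-:2])cc1.O=[C:4]=[O:9]`

`O=[c:4]1[o:9][c:3](-c2ccc(Oc3ccccc3)cc2)[n:5][s:2]1>>O=[C:4]=[O:9].c1ccc(Oc2ccc([C:3]#[N+:5][S-:2])cc2)cc1`

Read from left to right, both reactions drawn here are of one class: each is a loss of carbon dioxide from a 1,3,4-oxathiazol-2-one to a nitrile sulfide.

Both the formyl member and the phenoxy member keep the same reacting core: a five-membered ring joined through one of its carbons to a benzene ring. Going round that ring, C3 is bonded to N5, N5 to S2, S2 to C4, C4 to O9, and O9 back to C3. C3 carries the benzene ring and is double-bonded to N5. C4 sits between S2 and O9 and carries a carbonyl oxygen outside the ring.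

In both reactions two ring bonds break, C3-O9 and S2-C4, and no new bond forms between separate atoms. The ring opens into two molecules. C4-O9 rises to a double bond, and C4, O9 and the carbonyl oxygen leave as carbon dioxide. C3-N5, drawn double in the ring, is drawn triple in the other product, a nitrile sulfide, with C3 still on the benzene ring, a positive formal charge on N5 and a negative one on S2.

One group differs. The formyl member has a formyl group, a carbon bearing a hydrogen and a double-bonded oxygen. The phenoxy member has a phenoxy group, an oxygen linked to a second benzene ring. In each, the group stands at the para position of the benzene ring, opposite the carbon that bears C3. It sits on no atom that gains or loses a bond and on no atom next to one, out beyond the benzene ring.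

The zero of both barriers is the reactant at its lowest located minimum; at 1.0 kcal/mol or less a gap counts as too close to call; the kind of energy and the medium stay the same throughout: electronic energy, in the gas phase; no structure is optimised anew for either level: the geometries are those of B3LYP-D3(BJ)/def2-SVP.

For the formyl member the barrier at B3LYP-D3(BJ)/def2-SVP is 34.4 kcal/mol, for the phenoxy member it is 33.4 kcal/mol; at 1.0 kcal/mol apart the two are too close to call.

The barriers at B3LYP-D3(BJ)/def2-TZVP are 34.0 kcal/mol for the formyl member and 32.5 kcal/mol for the phenoxy member: the two lie 1.5 kcal/mol apart, and the phenoxy member has the lower barrier.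

Set against B3LYP-D3(BJ)/def2-SVP, B3LYP-D3(BJ)/def2-TZVP moves the formyl member's barrier by -0.4 kcal/mol and the phenoxy member's by -0.9 kcal/mol; the phenoxy member's barrier less the formyl member's makes a gap of -1.0 kcal/mol before the change and of -1.5 kcal/mol after, a move of 0.5 kcal/mol.

Over 189 counted pairs, made of 157 reactions of this class, the same change of level moves a barrier by 0.6 kcal/mol in the median and a pair's gap by 0.2 kcal/mol, sizes without sign; eight of ten gaps move by 0.4 kcal/mol or less; of the 73 pairs whose gap is called at B3LYP-D3(BJ)/def2-SVP, the order is kept at B3LYP-D3(BJ)/def2-TZVP by 72, turned round by none and too close to call for 1; the count holds this pair too.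

If a further pair of this class is in question, the estimate of the gap at B3LYP-D3(BJ)/def2-TZVP is the gap at B3LYP-D3(BJ)/def2-SVP, to within 0.4 kcal/mol in eight cases of ten; the barriers themselves move at least twice as far: 0.6 kcal/mol in the median against 0.2 kcal/mol; how true either level is lies outside these numbers.

With 0.5 kcal/mol, the move of this pair's gap lies beyond the 0.4 kcal/mol that eight of ten keep; the order of the two is too close to call at B3LYP-D3(BJ)/def2-SVP and called at B3LYP-D3(BJ)/def2-TZVP, with the phenoxy member the lower.

How often such an estimate holds was counted on some computed cases of the class; for further cases it may hold less often.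

With the geometries unchanged, a better level, ωB97M-V/def2-TZVP, gives barriers of 42.5 kcal/mol for the formyl member and 40.4 kcal/mol for the phenoxy member.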